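`C/[C:4]([CH-:3][N+:6]#[C:2]c1ccc(Br)cc1)=[N:9]\C1CC1`

One bond has to be made, C2-N9, and none has to be broken, in `C/[C:4]([CH-:3][N+:6]#[C:2]c1ccc(Br)cc1)=[N:9]\C1CC1>>C[c:4]1[cH:3][n:6][c:2](-c2ccc(Br)cc2)[n:9]1C1CC1`. The step drawn here, read from left to right, is a ring closure of a C-imidoyl nitrile ylide to an imidazole. I read the left side. C2 carries the bromophenyl group and is joined to N6. N6 is joined to C3, with a formal plus charge on N6 and a formal minus charge on C3. C3 is joined to C4. C4 carries the methyl group and is joined to N9. N9 carries the cyclopropyl group. So the chain runs C2, N6, C3, C4, N9, and the new bond joins its two ends. The product holds a five-membered ring, with no formal charges left. C2-N6 is drawn triple on the left, C4-N9 double, C3-C4 single. On the right all three are ring bonds.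

Now my questions. How high is the climb to the saddle point? From where do I count it? What happens to the number when I change the level on the same geometries? And where does the step land?

I need a convention. I fix it now: the setting, unless another is named: electronic energy, ωB97M-V/def2-TZVP//B3LYP-D3(BJ)/def2-SVP, the gas phase, with a barrier measured from the reactant at its lowest located minimum. On that footing, the step has a barrier of 0.9 kcal/mol at ωB97M-V/def2-TZVP//B3LYP-D3(BJ)/def2-SVP in the gas phase, in electronic energy, above the reactant at its lowest located minimum.

The starting point comes next. One molecule goes in, so I have no partners to separate. The minimum at the reactant end of the path is a starting point of its own. I take it and write down a barrier of 0.9 kcal/mol at ωB97M-V/def2-TZVP//B3LYP-D3(BJ)/def2-SVP in the gas phase, in electronic energy, above the minimum at the reactant end of the path.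

Now the level. I keep the geometries and change the method. The barrier in electronic energy above the reactant at its lowest located minimum in the gas phase, always with the saddle point and the minima on both sides as optimised at B3LYP-D3(BJ)/def2-SVP, comes to 1.8 kcal/mol at B3LYP-D3(BJ)/def2-SVP, 1.0 kcal/mol at B3LYP-D3(BJ)/6-31G(d), 1.9 kcal/mol at PBE0-D3(BJ)/def2-SVP, 1.7 kcal/mol at ωB97X-D/def2-TZVP and 0.9 kcal/mol at ωB97M-V/def2-TZVP. I set each against the geometry's own level, one at a time. Going from B3LYP-D3(BJ)/def2-SVP to B3LYP-D3(BJ)/6-31G(d)//B3LYP-D3(BJ)/def2-SVP, in electronic energy in the gas phase, moves the barrier, counted from the reactant at its lowest located minimum, by 0.8 kcal/mol: the two values count as about the same. Next, going from B3LYP-D3(BJ)/def2-SVP to PBE0-D3(BJ)/def2-SVP//B3LYP-D3(BJ)/def2-SVP, in electronic energy in the gas phase, moves the barrier, counted from the reactant at its lowest located minimum, by 0.1 kcal/mol: the two values count as about the same. Then, going from B3LYP-D3(BJ)/def2-SVP to ωB97X-D/def2-TZVP//B3LYP-D3(BJ)/def2-SVP, in electronic energy in the gas phase, moves the barrier, counted from the reactant at its lowest located minimum, by 0.1 kcal/mol: the two values count as about the same.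

Now the end of the path, `Cc1cnc(-c2ccc(Br)cc2)n1C1CC1`. I write down a -58.1 kcal/mol reaction energy at B3LYP-D3(BJ)/def2-SVP in the gas phase, in electronic energy, between the minima at the two ends of the path. I also write down a -65.6 kcal/mol reaction energy at ωB97M-V/def2-TZVP//B3LYP-D3(BJ)/def2-SVP in the gas phase, in electronic energy, between the minima at the two ends of the path.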